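Read as drawn, `C[c:1]1[n:5][cH:3][cH:9][n:2][n:6]1.CS[CH:11]=[CH2:4]>>CS[C@@H:11]1[C@:1]2(C)[N:5]=[CH:3][C@@H:9]([N:2]=[N:6]2)[CH2:4]1` carries a methyl group on C1 of the six-membered triazine ring, and C1 stands between the ring nitrogens N5 and N6. Opposite C1 in the ring lies C9, which bears a hydrogen and has C3 and N2 as neighbours; C3 also bears a hydrogen and is joined to N5, while N2 is joined to N6. The alkene carries a methylthio group on C11, and its other carbon, C4, is a methylene end.

The product shows which ends meet. The methyl-bearing C1 is bonded to the sulfur-bearing C11, and C9 is bonded to the methylene carbon C4, so C1-C11 and C9-C4 are the new bonds. Two bonds form and no bond breaks in this step as drawn. C1 is left with four single bonds, to the methyl carbon, N5, N6 and C11. C9 has four single bonds as well, to its hydrogen, C3, N2 and C4.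

The six atoms of the old ring are all still there, and N2 and N6 stay bonded to each other. C1 and C9 are now linked by three bridges of two atoms each: N5 and C3, N6 and N2, C11 and C4. Any two of these bridges make up a six-membered ring. The first two bridges are drawn with double bonds, one between carbon and nitrogen and one between the two nitrogens, and the third is drawn with a single bond. The product is drawn with a defined configuration at C1, C9 and C11.

What remains to ask is how high the barrier to this step stands.

No structure was relaxed in a solvent: each number there rests on single points at the gas-phase geometries and is set against the gas phase; energies are electronic, at B3LYP-D3(BJ)/def2-SVP, the barrier counted from the complex of the two partners; 0.5 kcal/mol or less counts as about the same. For the path that joins these ends, the calculation finds a barrier of 25.7 kcal/mol in the gas phase. Acetonitrile lowers the barrier by 1.1 kcal/mol in the conductor-like model and lowers it by 1.2 kcal/mol in SMD. Toluene lowers the barrier by 0.6 kcal/mol in the conductor-like model and lowers it by 0.2 kcal/mol in SMD: the second counts as about the same as in the gas phase. Acetonitrile and toluene leave the barrier about where the other does, 0.5 kcal/mol apart, both in the conductor-like model. By charge is meant the IAO charge. The labelled atoms are the six ring atoms C1, N5, C3, C9, N2 and N6 and the two alkene carbons C11 and C4: C1-C11 and C9-C4 form, C11-C4, C1-N6, N2-C9, C1-N5 and C3-C9 each drop to a single bond, and N6-N2 and N5-C3 each rise to a double bond. Signs aside, the labelled atoms bear about as much charge at the transition state as at the reactant end of the path. Of every 100 steps computed alike whose labelled atoms bear about as much charge, signs aside, at the transition state, acetonitrile in the conductor-like model lowers the barrier in 51, leaves it about the same in 33 and raises it in 16: this step is one of the 51 with the lower barrier; in SMD acetonitrile lowers this step's barrier.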